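Which bonds change in the step `CC[S:6]([CH2:3][CH3:7])=[N:4]S(=O)(=O)c1ccccc1F>>[CH2:7]=[CH2:3].CC[S:6][NH:4]S(=O)(=O)c1ccccc1F`, and how high is its barrier?

In the reactant `CC[S:6]([CH2:3][CH3:7])=[N:4]S(=O)(=O)c1ccccc1F`, sulfur S6 bears two ethyl groups and is joined by a double bond to nitrogen N4. In the reacting ethyl group, the methylene carbon C3 is bonded to S6, and the methyl carbon C7 carries H7 and two other hydrogens. N4 bears a sulfonyl group, and the sulfonyl sulfur carries a benzene ring with a fluorine on the ring carbon next to the point of attachment.

As drawn, from left to right, this step is a syn elimination of a sulfilimine over five centres, the nitrogen taking the beta hydrogen, giving an alkene and a sulfenamide.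

The atoms of the change lie along one chain in the reactant: H7 is joined to C7, C7 to C3, C3 to S6 and S6 to N4. H7 passes from C7 to N4: H7-C7 breaks and H7-N4 forms. In the same step C3-S6 breaks, which parts the reacting ethyl group from sulfur. C7-C3 rises to a double bond, and these two carbons leave as the alkene `[CH2:7]=[CH2:3]`, each a methylene end with two hydrogens. The sulfur-nitrogen link, drawn double in the reactant, is drawn single in the sulfenamide `CC[S:6][NH:4]S(=O)(=O)c1ccccc1F`, where S6 now bears one ethyl group and N4, and N4 bears S6, the former H7 and the sulfonyl group.

Gas phase, electronic energies, barriers from the reactant at its lowest located minimum; the geometries come from B3LYP-D3(BJ)/def2-SVP.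

The barrier of this step: 23.2 kcal/mol at B3LYP/def2-SVP; 22.9 kcal/mol at B3LYP-D3(BJ)/def2-SVP; the move, -0.3 kcal/mol.

The moves of 95 steps computed alike in its class have the median 0.0 kcal/mol; between -0.8 kcal/mol and +0.8 kcal/mol fall eight of ten moves: this step lies inside that span.

In the median the class hardly moves, by 0.0 kcal/mol: what matters is the allowance; take what B3LYP/def2-SVP gives for the barrier of a next step computed alike, add the class's median, and the result estimates the B3LYP-D3(BJ)/def2-SVP barrier within an allowance of 0.8 kcal/mol: no fewer than eight of ten counted steps lay within the allowance.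

0.3 kcal/mol is this step's miss with nothing added, 0.3 kcal/mol its miss with the median added (23.2 kcal/mol gives 23.2 kcal/mol, against 22.9 kcal/mol at B3LYP-D3(BJ)/def2-SVP); the second is within the allowance.

This step is one of the 95 steps counted. This step's barrier is better taken from ωB97M-V/def2-TZVP, which on the same geometries gives 34.2 kcal/mol.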